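Which bonds have to be made and broken, and between which labelled atoms, in the step `C[O:3][C@@H:2](C)[C@@:6](C)(N)[OH:4]>>C[O:3][C@@:6](C)(N)[C@@H:2](C)[OH:4]`?

In this step two carbon-oxygen bonds form and two carbon-oxygen bonds break; the steps of its class, steps that start from one molecule, taken from two public data sets and computed anew, all share this pattern of bonds between the same elements. Of a structure only the changing bonds, and which of them have an atom in common, decide on membership; 9 non-hydrogen atoms is the largest member's size.

C6-O3 and C2-O4 form, and C6-O4 and C2-O3 break. The reactant is a single open-chain molecule, neutral as drawn, whose two reacting carbons, C2 and C6, are bonded to each other. C2 is a stereocentre and bears a hydrogen, a methyl group and O3. O3 is the oxygen of a methoxy group, so it is bonded to C2 and to a methyl carbon. C6 is also a stereocentre and carries no hydrogen: it bears a methyl group, an amino group and O4. O4 is the oxygen of a hydroxyl group, so C6 holds a nitrogen and an oxygen on one carbon. At the saddle point the four reacting atoms C2, O3, C6 and O4 form a ring. The product is an isomer of the reactant. Its new bonds place the methoxy group on C6, beside the amino and methyl groups, and the hydroxyl group on C2, beside the hydrogen and the methyl group.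

One level throughout, B3LYP-D3(BJ)/def2-SVP, geometries and harmonic frequencies included; 298.15 K, an ideal gas at 1 atm; in this class one molecule passes through the saddle point; each barrier is taken from the minimum at the reactant end of the path. To the electronic barrier are added the changes in zero-point energy and thermal enthalpy and the entropy term, which is minus the temperature times the change in entropy. A correction of -4.8 kcal/mol leads from this step's barrier of 71.1 kcal/mol in electronic energy to 66.3 kcal/mol in free energy. By itself the entropy term is -1.6 kcal/mol: on one molecule's way to the saddle point, translation and nearly all rotation stay as they were. Counted over 127 of the class's steps, the correction has a median of -3.5 kcal/mol; the middle four fifths reach from -4.9 kcal/mol to -2.6 kcal/mol; the step told here lies inside that range. On a further step of the class take 3.5 kcal/mol off the electronic barrier and keep a margin of 1.4 kcal/mol: that held in at least four of five counted steps. Tried on this step: 71.1 kcal/mol with 3.5 kcal/mol taken off comes to 67.6 kcal/mol; the calculation gives 66.3 kcal/mol: 1.3 kcal/mol off, inside the margin.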